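`[H]/N=[C:8](\[O:3]N)[NH:4][C:2](N)=O`

The ring in which the bonds change at the saddle point has four atoms, C2, O3, C8 and N4, and you read the step from this drawing: `[H]/N=[C:8](\[O:3]N)[NH:4][C:2](N)=O>>N[O:3][C:2](N)=O.N=[C:8]=[NH:4]`. The steps classed with this one are steps that start from one molecule, taken from two public data sets and computed anew; they share one pattern of bonds with it: a carbon-oxygen bond forms, a carbon-nitrogen bond breaks, a carbon-oxygen bond breaks and a carbon-nitrogen single bond becomes a double bond. Of a structure only the changing bonds, and which of them have an atom in common, decide on membership; 10 non-hydrogen atoms is the largest member's size.

What are you looking at on the left? One open-chain molecule. Start at C2: it is a carbonyl carbon that carries an amino group and is joined to N4, the way a urea carbon is. N4 bears one hydrogen and links C2 to C8. C8 bears a doubly bonded imine nitrogen with its hydrogen, and it holds O3 by a single bond. O3 in turn carries an amino group through a nitrogen-oxygen single bond.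

Which bonds change? Four of them. C2-O3 forms, joining this oxygen to the carbonyl carbon. N4-C2 breaks, and C8-O3 breaks. N4-C8, a single bond in the reactant, rises to a double bond.

What stands on the right? Two molecules. In one, the new C2-O3 bond puts an aminooxy group on the carbonyl carbon in the place of N4: `NOC(N)=O`. In the other, C8 bears two double bonds to nitrogen, and N4 bears one of these and its hydrogen: the carbodiimide `N=C=N`.

Measured from the minimum at the reactant end of the path, the two barriers share one level, B3LYP-D3(BJ)/def2-SVP, which also gave geometries and harmonic frequencies; the gas counts as ideal, 1 atm, 298.15 K; in this class one molecule passes through the saddle point. Three terms lead from the electronic barrier to the free energy of activation: zero-point energy, thermal enthalpy, and minus the temperature times the entropy, each as a change. This step's barrier is 62.2 kcal/mol in electronic energy and 58.4 kcal/mol in free energy: a correction of -3.8 kcal/mol. -0.1 kcal/mol is the entropy term by itself: translation and nearly all rotation of the single molecule carry through to the saddle point unchanged. Among 134 steps of this class the correction runs from -4.4 kcal/mol to -1.5 kcal/mol in four cases of five, with -2.9 kcal/mol as its median; the step told here lies inside that range. On a further step of the class take 2.9 kcal/mol off the electronic barrier and keep a margin of 1.5 kcal/mol: that held in at least four of five counted steps. Here: 62.2 kcal/mol less 2.9 kcal/mol leaves 59.3 kcal/mol, against 58.4 kcal/mol computed: 0.9 kcal/mol apart, inside the margin.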